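Start with the drawn ketone. `C[C:5]1=[C:7](Cl)[CH2:2][C:1](=[O:3])[CH2:8]1` is a five-membered ring in which the carbonyl carbon C1 sits between two methylene carbons, C2 and C8. The other two ring atoms, C5 and C7, make up the alkene: C5 carries a methyl group and C7 carries the chlorine. The fluoro member `C[C:5]1=[C:7](F)[CH2:2][C:1](=[O:3])[CH2:8]1` has fluorine on C7 in its place, and that is the one change. The step is `C[C:5]1=[C:7](Cl)[CH2:2][C:1](=[O:3])[CH2:8]1>>C[C:5]([C:7](Cl)=[CH2:2])=[CH2:8].[C-:1]#[O+:3]`. C2-C1 and C8-C1 break, carbon monoxide leaves and a diene stays behind. C2-C7 and C5-C8 rise to double bonds, C1-O3 rises to a triple bond, and C7-C5 drops to a single bond. The halogen stands on C7, next to C2, one step away from the breaking bonds, on a carbon whose pi bonding has to change.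

The forecaster reasoned that the halogen would feel this reshuffling of the pi bonds at the transition state. It thought fluorine would help poorly there with its compact lone pairs, probably a mistaken reason, since they match carbon's p orbitals well in size. It expected chlorine to stabilize the partly delocalized transition state somewhat better on the mistaken premise that its lone pairs would mix more effectively with the developing pi orbital; fluorine's in fact overlap better with a carbon pi system. The forecaster concluded that the chloro member would have the lower barrier, and it guessed a figure for the gap.

In what follows, barriers are counted from the reactant at its lowest located minimum; unless something else is named they are given in electronic energy, in the gas phase, at ωB97M-V/def2-TZVP//B3LYP-D3(BJ)/def2-SVP. On the order of the two members, the blind forecast that the chloro member would have the lower barrier does not hold: the barrier in electronic energy above the reactant at its lowest located minimum at ωB97M-V/def2-TZVP//B3LYP-D3(BJ)/def2-SVP in the gas phase for the fluoro member, 56.9 kcal/mol, is lower than that for the chloro member, 58.1 kcal/mol. The blind forecast of 1.5 kcal/mol for the gap by which the chloro member would lie below the other, both barriers taken in electronic energy above the reactant at its lowest located minimum at ωB97M-V/def2-TZVP//B3LYP-D3(BJ)/def2-SVP in the gas phase, came out 2.7 kcal/mol too large. Read from one member to the other, the barrier in electronic energy above the reactant at its lowest located minimum at ωB97M-V/def2-TZVP//B3LYP-D3(BJ)/def2-SVP in the gas phase of the fluoro member lies 1.2 kcal/mol below that of the chloro member.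

Now the transition states. Bond orders are Wiberg bond orders in the IAO basis and charges are IAO charges, at B3LYP-D3(BJ)/def2-SVP. The bond to ask about is C2-C1, which starts at the carbon beside C7, and then C8-C1. At the transition state of the chloro member, C8-C1 and C2-C1 are about equally far along, and C2-C1 and C8-C1 are about equally far along at the transition state of the fluoro member. Across the pair, the two members are about the same in the share of its change in bond order that C2-C1 has made, the share of its change in bond order that C8-C1 has made, the charge on C8 and the charge on C1, all at the transition state. On the path as a whole, the transition state is central in both members.

The atom next to the halogen-bearing carbon is C2, and there the charge on C2 at the transition state of the chloro member, -0.28 e, is more positive than that at the transition state of the fluoro member, -0.32 e.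

The step ends with the diene and carbon monoxide apart, and the reaction energy in electronic energy between the separate, relaxed molecules of the two sides at ωB97M-V/def2-TZVP//B3LYP-D3(BJ)/def2-SVP in the gas phase for the chloro member, 26.5 kcal/mol, is higher than that for the fluoro member, 23.1 kcal/mol. One last look at the barriers: the barrier in electronic energy above the reactant at its lowest located minimum at B3LYP-D3(BJ)/def2-SVP in the gas phase for the chloro member, 55.9 kcal/mol, is higher than that for the fluoro member, 54.4 kcal/mol.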